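`CO[C:9]([CH:5]=[CH2:2])=[CH2:1].O=C1NC(=O)[CH:3]=[CH:7]1`

Two carbon-carbon bonds have to be made, C2-C7 and C1-C3, and no bond is broken outright. The methoxy-substituted diene `CO[C:9]([CH:5]=[CH2:2])=[CH2:1]` offers its two methylene ends, C2 and C1, and the cyclic imide `O=C1NC(=O)[CH:3]=[CH:7]1` offers the two carbons of its ring double bond, C7 and C3. Within the diene, C2-C5 drops to a single bond and C9-C1 drops to a single bond, while C5-C9 rises to a double bond. In the imide, C7-C3 drops to a single bond. The outcome is `CO[C:9]1=[CH:5][CH2:2][C@@H:7]2C(=O)NC(=O)[C@@H:3]2[CH2:1]1`, in which a new six-membered carbocycle shares the edge between the two stereocentres with the five-membered imide ring, and the methoxy group stays on C9. At the saddle point the reacting atoms form a ring of six atoms, and the arrangement is exo. The saddle point and the minima on both sides were optimised at B3LYP-D3(BJ)/def2-SVP in the gas phase; every other level named below is a single-point evaluation on those structures.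

Two questions are open. How high is the barrier at the geometry's own level, and what do the other two levels give for the same saddle point? A convention is needed before any energy: energies are given in electronic energy at B3LYP-D3(BJ)/def2-SVP in the gas phase, unless something else is named, and a barrier is counted from the separated molecules. The optimised structures yield a 9.3 kcal/mol barrier in electronic energy above the separated molecules at B3LYP-D3(BJ)/def2-SVP in the gas phase. The single points give a 16.2 kcal/mol barrier in electronic energy above the separated molecules at ωB97M-V/def2-TZVP//B3LYP-D3(BJ)/def2-SVP in the gas phase. For the remaining level the calculation finds a 16.7 kcal/mol barrier in electronic energy above the separated molecules at ωB97X-D/def2-TZVP//B3LYP-D3(BJ)/def2-SVP in the gas phase.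

What does the step return once both bonds are closed? At the geometry's own level the answer is a reaction energy of -48.5 kcal/mol in electronic energy between the separate, relaxed molecules of the two sides at B3LYP-D3(BJ)/def2-SVP in the gas phase. Next comes a reaction energy of -49.0 kcal/mol in electronic energy between the separate, relaxed molecules of the two sides at ωB97M-V/def2-TZVP//B3LYP-D3(BJ)/def2-SVP in the gas phase. The third value is a reaction energy of -49.0 kcal/mol in electronic energy between the separate, relaxed molecules of the two sides at ωB97X-D/def2-TZVP//B3LYP-D3(BJ)/def2-SVP in the gas phase.

How far does each barrier stand from that of the geometry's own level? Taken in the same order of levels, going from B3LYP-D3(BJ)/def2-SVP to ωB97M-V/def2-TZVP//B3LYP-D3(BJ)/def2-SVP, in electronic energy in the gas phase, raises the barrier, counted from the separated molecules, by 6.9 kcal/mol. Likewise, going from B3LYP-D3(BJ)/def2-SVP to ωB97X-D/def2-TZVP//B3LYP-D3(BJ)/def2-SVP, in electronic energy in the gas phase, raises the barrier, counted from the separated molecules, by 7.4 kcal/mol.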